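`COC(OC)[C:7]1=[CH:2][CH:8]=[CH:3][C:5](C)(C)[S:9]1`

Six-membered ring with sulfur in it. S9 is bonded to C5 and C7. C5 is the saturated ring carbon and carries two methyl groups, and C7 carries the dimethoxymethyl group. C7-C2 and C8-C3 are drawn double on the left, and nothing else in the ring is unsaturated. The step as drawn: `COC(OC)[C:7]1=[CH:2][CH:8]=[CH:3][C:5](C)(C)[S:9]1>>COC(OC)[C:7](/[CH:2]=[CH:8]\[CH:3]=[C:5](C)C)=[S:9]`.

The step drawn here, read from left to right, is a six-electron ring opening of a 2H-thiopyran, in which the bond from sulfur to the saturated ring carbon breaks, to an open-chain thiocarbonyl compound with a cis middle double bond.

Reading the right side bond by bond: S9-C5 breaks, S9-C7 rises to a double bond, and C5-C3 and C8-C2 each rise to a double bond. C3-C8 and C2-C7 each drop to a single bond.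

The forecaster reasoned that a concerted passage through a flattened ring should cost less than homolytic cleavage of the sulfur-carbon bond. It expected the two methyl groups on C5 to favour opening and lower the transition state somewhat. The dimethoxymethyl group was expected to do little. The forecaster judged a carbon-sulfur double bond to be a poor partner next to the carbon-oxygen analogue, and it concluded that the closed ring should sit below the open thione. It expected a barrier above that of the oxygen analogue and a step that should still be thermally accessible. The opening should be uphill, and the forecaster expected conjugation of the thione with the diene to keep the penalty down.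

Here the level is ωB97M-V/def2-TZVP//B3LYP-D3(BJ)/def2-SVP in the gas phase, energies are told in electronic energy and a barrier is measured from the reactant at its lowest located minimum, save where something else is named.

The calculation has a 32.8 kcal/mol barrier in electronic energy above the reactant at its lowest located minimum at ωB97M-V/def2-TZVP//B3LYP-D3(BJ)/def2-SVP in the gas phase. The blind forecast of 27.0 kcal/mol for the barrier in electronic energy above the reactant at its lowest located minimum at ωB97M-V/def2-TZVP//B3LYP-D3(BJ)/def2-SVP in the gas phase was 5.8 kcal/mol too low.

Now the kinds of energy, one at a time. Zero-point energy brings a 31.4 kcal/mol barrier in electronic energy with zero-point energy above the reactant at its lowest located minimum at ωB97M-V/def2-TZVP//B3LYP-D3(BJ)/def2-SVP in the gas phase. Thermal terms give a 31.5 kcal/mol barrier in enthalpy above the reactant at its lowest located minimum at ωB97M-V/def2-TZVP//B3LYP-D3(BJ)/def2-SVP in the gas phase. The next stop is a 30.8 kcal/mol barrier in free energy (harmonic, 1 atm) above the reactant at its lowest located minimum at ωB97M-V/def2-TZVP//B3LYP-D3(BJ)/def2-SVP in the gas phase. At B3LYP-D3(BJ)/def2-SVP in the gas phase, free energy (harmonic, 1 atm) in place of electronic energy lowers the barrier, counted from the reactant at its lowest located minimum, by 2.0 kcal/mol. Changing the standard state gives a 30.8 kcal/mol barrier in free energy (harmonic, 1 M) above the reactant at its lowest located minimum at ωB97M-V/def2-TZVP//B3LYP-D3(BJ)/def2-SVP in the gas phase.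

Note to self on low modes after Grimme: each vibration's entropy lies between that of a harmonic oscillator and that of a free rotor, the softer the vibration the closer to the rotor, while zero-point energy and enthalpy stay harmonic. That treatment yields a 31.0 kcal/mol barrier in free energy (low modes after Grimme, 1 atm) above the reactant at its lowest located minimum at ωB97M-V/def2-TZVP//B3LYP-D3(BJ)/def2-SVP in the gas phase. At the other standard state it yields a 31.0 kcal/mol barrier in free energy (low modes after Grimme, 1 M) above the reactant at its lowest located minimum at ωB97M-V/def2-TZVP//B3LYP-D3(BJ)/def2-SVP in the gas phase.

Where does the count start? A second zero gives a 32.8 kcal/mol barrier in electronic energy above the minimum at the reactant end of the path at ωB97M-V/def2-TZVP//B3LYP-D3(BJ)/def2-SVP in the gas phase.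

Last, where the step leads. The open thione lies at a 20.2 kcal/mol reaction energy in electronic energy between the reactant and the product, each at its lowest located minimum at ωB97M-V/def2-TZVP//B3LYP-D3(BJ)/def2-SVP in the gas phase. The blind forecast of 7.0 kcal/mol for the reaction energy in electronic energy between the reactant and the product, each at its lowest located minimum at ωB97M-V/def2-TZVP//B3LYP-D3(BJ)/def2-SVP in the gas phase was 13.2 kcal/mol too low. The path itself shows a 25.6 kcal/mol reaction energy in electronic energy between the minima at the two ends of the path at ωB97M-V/def2-TZVP//B3LYP-D3(BJ)/def2-SVP in the gas phase. A second figure is a 19.2 kcal/mol reaction energy in electronic energy between the minima at the two ends of the path at B3LYP-D3(BJ)/def2-SVP in the gas phase.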